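The question: how high is the barrier of the step `C/[C:1](=[CH:5]/[NH2:6])[CH:3]([NH2:2])[CH2:10]C>>[H]/[N:6]=[CH:5]/[C:1](C)=[CH:3]\[NH2:2].C[CH3:10]`, and what does its transition state look like?

The forecaster mistook the step for a retro-ene fragmentation; it is a conjugate elimination of ethane, with the hydrogen going to a saturated carbon rather than to a double bond. In the reactant, C3 carries the amino group on N2 and the ethyl group through C10. C3 is also joined to C1, which bears a methyl group and is double-bonded to C5, and C5 carries N6 with its hydrogen H6. On the product side stand ethane, which holds C10 and H6, and a chain in which N6 is double-bonded to C5 and C1 is double-bonded to C3. The amino group stays on C3 and the methyl group stays on C1. Reading the two sides against each other, C10-H6 forms, N6-H6 breaks and C3-C10 breaks. N6-C5 rises to a double bond, C3-C1 rises to a double bond and C1-C5 drops to a single bond.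

The forecaster pictured one concerted motion around a closed loop of H6, N6, C5, C1, C3 and C10. The forecaster argued that expelling an alkane would be costly because a strong carbon-carbon single bond would be cleaved and nitrogen would be a poorer hydrogen donor than oxygen. It reasoned that the bond-energy balance would be close to neutral, so that the barrier would be mostly the intrinsic cost of the cyclic rearrangement. The forecaster expected C3-C10 to be well stretched at the transition state because cleaving it would be the demanding part. It expected N6-H6 to be moderately elongated and the hydrogen to sit roughly midway toward C10. It reasoned that near-neutral energetics and the synchronous character of a pericyclic hydrogen shift would give a central transition state, neither clearly early nor clearly late.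

The energies come next. Barriers are counted from the minimum at the reactant end of the path; unless something else is named they are given in electronic energy, in the gas phase, at ωB97M-V/def2-TZVP//B3LYP-D3(BJ)/def2-SVP. The step has a 3.2 kcal/mol reaction energy in electronic energy between the minima at the two ends of the path at ωB97M-V/def2-TZVP//B3LYP-D3(BJ)/def2-SVP in the gas phase. For the climb itself, the calculation gives a barrier in electronic energy above the minimum at the reactant end of the path at ωB97M-V/def2-TZVP//B3LYP-D3(BJ)/def2-SVP in the gas phase that comes to 62.8 kcal/mol. The blind forecast of 46.0 kcal/mol for the barrier in electronic energy above the minimum at the reactant end of the path at ωB97M-V/def2-TZVP//B3LYP-D3(BJ)/def2-SVP in the gas phase lies 16.8 kcal/mol under the calculated value.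

The geometry of the saddle point is the next question. The bond that gives up its hydrogen has an N6-H6 distance of 1.01 Å at the reactant end of the path and an N6-H6 distance of 1.20 Å at the transition state. The forecast of 1.35 Å for N6-H6 is 0.15 Å longer than the calculated value. The carbon-carbon bond that breaks has a C3-C10 distance of 1.55 Å at the reactant end of the path and a C3-C10 distance of 2.45 Å at the transition state. The forecast of 2.15 Å for C3-C10 is 0.30 Å shorter than the calculated value. The bond that forms has a C10-H6 distance of 1.54 Å and a C10-H6 distance of 1.10 Å at the product end of the path.

The motion across the saddle point comes with a single imaginary frequency of 1115i cm-1. C10-H6 makes up 55% of the stretching of the three forming and breaking bonds in the imaginary mode, and N6-H6 makes up 44% of the stretching of the three forming and breaking bonds in the imaginary mode. C3-C10 makes up 1% of the stretching of the three forming and breaking bonds in the imaginary mode.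

The electronic structure of the saddle point comes next. By bond order is meant the Wiberg bond order in the IAO basis, by charge the IAO charge, at B3LYP-D3(BJ)/def2-SVP. Among the bonds that are made and broken, the calculation has a bond order of 0.58 for N6-H6 at the transition state, a bond order of 0.31 for C3-C10 and a bond order of 0.32 for C10-H6. The frame from N6 to C3 carries a bond order of 1.35 for N6-C5, a bond order of 1.47 for C1-C5 and a bond order of 1.27 for C3-C1. On the amino side the structure has a bond order of 1.25 for C3-N2. C10, the atom that receives H6, carries a charge of -0.23 e on C10 at the reactant end of the path and then a charge of -0.45 e on C10 at the transition state. N6, the atom that releases it, carries a charge of -0.49 e on N6 at the reactant end of the path and then a charge of -0.47 e on N6 at the transition state.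

How far has each bond come? Along the path the bonds change in one stage. C10-H6 has made 34% of its change in bond order at the transition state, and N6-H6 has made 36% of its change in bond order. C3-C10 has made 68% of its change in bond order. On average the three forming and breaking bonds stand at 46% of their change in bond order. The blind forecast that the transition state would be central holds: the transition state is central.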